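`C[SiH:9](C)[CH2:7][CH:3]=[O:1]>>C[SiH:9](C)[O:1][CH:3]=[CH2:7]`

`COC(=O)C[C:3](=[O:1])[CH2:7][SiH:9](C)C>>COC(=O)C[C:3]([O:1][SiH:9](C)C)=[CH2:7]`

Taken from left to right as drawn, each of the two reactions is a 1,3-shift of a silyl group from carbon to oxygen.

The single change between the two structures is the group on C3: a hydrogen atom in the hydrogen member, a (methoxycarbonyl)methyl group in the (methoxycarbonyl)methyl member. On the left-hand side, the hydrogen member is an aldehyde and the (methoxycarbonyl)methyl member a ketone; in each, the carbonyl carbon C3 carries O1 and is joined to the methylene carbon C7, which bears the dimethylsilyl group through Si9. On the right-hand side, each member is a silyl enol ether, with silicon on oxygen and C7 as a terminal methylene end. In both members the right-hand side has a new bond, Si9-O1, which forms, and Si9-C7 is lost. C7-C3 rises to a double bond, and C3-O1 drops to a single bond. On both sides of each reaction the varied group stands directly on C3, an atom whose bonds change, and C3 has no bond to Si9. In the (methoxycarbonyl)methyl group, a methylene carbon is attached to C3, and the ester group is attached to that methylene carbon.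

The four numbers rest on the structures optimised in the gas phase; one definition serves both members: right-hand side less left-hand side, taken between the reactant and the product, each at its lowest located minimum; what is compared throughout is the electronic reaction energy at B3LYP-D3(BJ)/def2-SVP; reaction energies are ranked with their signs, the more negative being the lower, and not ranked at 1.0 kcal/mol or less apart.

For the reaction energy in the gas phase the calculation returns -9.5 kcal/mol for the hydrogen member and -6.6 kcal/mol for the (methoxycarbonyl)methyl member: the hydrogen member is lower in reaction energy by 2.9 kcal/mol.

The reaction energies in a conductor-like polarizable continuum model of acetonitrile are -7.6 kcal/mol (the hydrogen member) and -4.4 kcal/mol (the (methoxycarbonyl)methyl member); the two differ by 3.2 kcal/mol, with the hydrogen member the lower.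

The difference, the (methoxycarbonyl)methyl member's reaction energy less the hydrogen member's, is itself a reaction energy: that of a formal exchange, the (methoxycarbonyl)methyl member's reaction run forwards and the hydrogen member's run backwards.

As the medium changes, the hydrogen member's reaction energy shifts by +1.9 kcal/mol, the (methoxycarbonyl)methyl member's by +2.2 kcal/mol: the difference goes from +2.9 kcal/mol to +3.2 kcal/mol, a change of 0.3 kcal/mol.

In this class, where 196 pairs of 185 reactions are counted, one reaction energy shifts by 1.9 kcal/mol and a pair's difference by 0.4 kcal/mol (median sizes); in eight pairs out of ten the difference changes by 0.7 kcal/mol at most; ranking is possible in the gas phase for 145 pairs: in the conductor-like model of acetonitrile the ranking comes out the same in 135, opposite in none, too close to call in 10; this pair is one of the pairs counted for the class.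

If a pair is a new one of this class, the difference in the gas phase is kept as the estimate in the conductor-like model of acetonitrile, with 0.7 kcal/mol either way covering eight cases out of ten; in 135 of the 145 ranked pairs the lower member stays the same; a difference changes by 0.4 kcal/mol in the median, a reaction energy on its own shifts by 1.9 kcal/mol: at least twice as much; the counts compare one setting with the other and give no verdict on the continuum model.

This pair's own difference changes by 0.3 kcal/mol between the two settings, within the rule's 0.7 kcal/mol; and the hydrogen member keeps the lower reaction energy from the gas phase to the conductor-like model of acetonitrile.

How often such an estimate holds was counted on some computed cases of the class; for further cases it may hold less often.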